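A: Start with the drawing, `[H]/N=C(/[CH:3]=[O:6])[CH2:9][C:2](=O)[N:1]=C`. C3 is an aldehyde carbon with O6 as its oxygen, and it hangs on an imine carbon. The same imine carbon carries the methylene C9, which bears H9. C9 is joined to the carbonyl carbon C2, and C2 is joined to N1, which is doubly bonded to a terminal methylene.

B: And the product?

A: `[H]/N=C1/[C@H:3]([OH:6])[N+:1](=C)[C:2]([O-])=[CH:9]1`. A five-membered ring as drawn: N1, C2, C9, the imine carbon and C3. N1 has a formal positive charge, the oxygen on C2 a formal negative one, and O6 now carries the former H9.

B: So the list of changes is short.

A: C3-N1 forms and O6-H9 forms. C9-H9 breaks. In the drawing C3-O6 drops to a single bond, as does the bond from C2 to its oxygen, and C9-C2 rises to a double bond.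

B: The reacting atoms at the saddle point?

A: They form a ring of six atoms.

B: What would one say from the structures alone?

A: The forecaster reasoned that N1 is a poor nucleophile because its lone pair is pulled toward C2. It reasoned that C3 is a good electrophile within reach of N1. As N1 closes on C3, O6 should become alkoxide-like, and the forecaster thought that only then would O6 pull H9 off C9. The ring closure was therefore expected to come ahead of the hydrogen shift, with a path in two stages over one saddle.

B: And the position of the saddle, and its height?

A: The forecaster reasoned that charge separation makes the step uphill, so the transition state should be late. It expected the weak nucleophile, the unsolvated charges and the awkward hydrogen shift to make the climb costly.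

B: Then walk the path. Conventions to begin with.

A: For the energies, what follows is electronic energy at B3LYP-D3(BJ)/def2-SVP in the gas phase wherever nothing else is named, with each barrier counted from the minimum at the reactant end of the path. And by bond order is meant the Wiberg bond order in the IAO basis.

B: Take a point on the climb and look at where H9 stands between C9 and O6, and at the gap between C3 and N1.

A: In the calculation, at 26% of the stretch of the path in which the bonds change the electronic energy at B3LYP-D3(BJ)/def2-SVP in the gas phase is 36.1 kcal/mol above the minimum at the reactant end of the path, with C3-N1 at 2.28 Å (bond order 0.17), O6-H9 at 1.40 Å (0.26), C9-H9 at 1.37 Å (0.56).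

B: Where is the top?

A: Close by: the transition state lies at 33% of the stretch of the path in which the bonds change. The path's own summit is a barrier of 41.9 kcal/mol in electronic energy above the minimum at the reactant end of the path at B3LYP-D3(BJ)/def2-SVP in the gas phase. On the same geometries the second level gives a barrier of 45.3 kcal/mol in electronic energy above the minimum at the reactant end of the path at ωB97M-V/def2-TZVP//B3LYP-D3(BJ)/def2-SVP in the gas phase.

B: Against the number put forward?

A: The blind forecast of 35.0 kcal/mol for the barrier in electronic energy above the minimum at the reactant end of the path at B3LYP-D3(BJ)/def2-SVP in the gas phase came out 6.9 kcal/mol too low.

B: Past the summit, look at the same three bonds again.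

A: Further on, at 50% of the stretch of the path in which the bonds change the electronic energy at B3LYP-D3(BJ)/def2-SVP in the gas phase is 38.2 kcal/mol above the minimum at the reactant end of the path, with C3-N1 at 2.17 Å (bond order 0.35), O6-H9 at 1.01 Å (0.71), C9-H9 at 2.00 Å (0.10).

B: Are the two bonds to H9 coupled?

A: Along the path C9-H9 and O6-H9 change together.

B: Now the ring closure against the hydrogen shift.

A: On the sequence: the blind forecast that C3-N1 would change before C9-H9 along the path does not hold: along the path C9-H9 changes before C3-N1.

B: Does that split the path?

A: The forecast that the path would run in two stages does not hold: along the path the bonds change in one stage.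

B: That leaves the character of the saddle.

A: As to its position, the forecast that the transition state would be late does not hold: judged by how far the bond changes have come, the transition state is central.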